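Let us begin with what the forecaster could see, and what not. It had the two drawn structures, the list of bonds that change, and the fact that the reacting atoms form a ring of six atoms in a boat shape. It had no energy, no length and no bond order from the calculation.

Look at the reactant yourself: `CCC/[CH:9]=[CH:3]/[CH2:2][O:4][C:7](OC)=[CH2:1]`. The atom O4 links the allyl carbon C2 to C7, and C7 carries a methoxy group and the methylene end C1. On the other side of C2 stands C3, doubly bonded to C9, which bears the propyl chain. Now the product: `CCC[C@H:9]([CH2:1][C:7](OC)=[O:4])[CH:3]=[CH2:2]`. What has to happen? C1-C9 forms. O4-C2 breaks. C7-O4 rises to a double bond, and C2-C3 rises to a double bond. C1-C7 drops to a single bond, and C3-C9 drops to a single bond. You end with a methyl ester and a vinyl group.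

How did the forecaster get from this to numbers? The forecaster reasoned that the methoxy group on C7 would enrich C1 in electrons and would stabilise the emerging carbonyl group. It reasoned that this should bring the barrier below that of a plain allyl vinyl ether. The forecaster thought that the boat shape would add a penalty, so it expected the barrier counted from the relaxed reactant to end up raised again. For the geometry, the forecaster pictured a breaking carbon-oxygen bond that would be stretched while the forming carbon-carbon bond would still be long. It expected both bonds to stand about midway in bond order, and it guessed a central transition state.

Now to the calculation, geometry to start with. Is the stationary point a true saddle? The optimised structure has a single imaginary frequency of 390i cm-1. How wide is the gap between the two carbon ends? The saddle point shows C1-C9 at 2.56 Å at the transition state, against C1-C9 at 1.55 Å at the product end of the path. On that distance, the blind forecast of 2.35 Å for C1-C9 at the transition state was 0.21 Å too short. And the bond to oxygen? You find O4-C2 at 1.90 Å, set beside O4-C2 at 1.42 Å at the reactant end of the path. The blind forecast of 2.05 Å for O4-C2 at the transition state was 0.15 Å too long, which counts as a hit.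

Lengths are one measure; bond orders are another, and you need a convention for them: charges are IAO charges and bond orders are Wiberg bond orders in the IAO basis, at B3LYP-D3(BJ)/def2-SVP. How far has each bond come? In these terms, C1-C9 has made 23% of its change in bond order at the transition state, while O4-C2 has made 52% of its change in bond order. The mean of the pair is also available: on average the two forming and breaking bonds stand at 38% of their change in bond order. As for where the saddle point sits along the path, the blind forecast that the transition state would be central does not hold: this is an early transition state.

You can ask the same of the motion itself. What moves in the imaginary mode? There, of the stretching of the two forming and breaking bonds in the imaginary mode, O4-C2 makes up 66%.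

That leaves the energies, and a word on how they are counted: the level is ωB97M-V/def2-TZVP//B3LYP-D3(BJ)/def2-SVP in the gas phase and the energies are given in electronic energy, unless something else is named; a barrier is counted from the reactant at its lowest located minimum. Where does the product lie? The calculation finds a -35.6 kcal/mol reaction energy in electronic energy between the separate, relaxed molecules of the two sides at ωB97M-V/def2-TZVP//B3LYP-D3(BJ)/def2-SVP in the gas phase. And how high is the climb through the boat? The computed profile has a barrier in electronic energy above the reactant at its lowest located minimum at ωB97M-V/def2-TZVP//B3LYP-D3(BJ)/def2-SVP in the gas phase that comes to 26.6 kcal/mol. For this height, the blind forecast of 30.0 kcal/mol for the barrier in electronic energy above the reactant at its lowest located minimum at ωB97M-V/def2-TZVP//B3LYP-D3(BJ)/def2-SVP in the gas phase was 3.4 kcal/mol too high.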